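How far does the barrier of this step depend on the level of theory you pick?

In `N#CC[N:7]=[N+:1]=[N-:6].CC(=O)OC[C:4]#[C:3]C>>CC(=O)OC[c:4]1[n:6][n:1][n:7](CC#N)[c:3]1C` two bonds have to be made, N7-C3 and N6-C4. The step drawn here, read from left to right, is a 1,3-dipolar cycloaddition of an azide to an alkyne.

Read the atoms off the drawing before any energy comes in. N7 carries the cyanomethyl group, N6 is the terminal nitrogen of the azide, and N1 stands between them. C3 carries a methyl group, and C4 carries the methylene that leads to the ester group. The product holds a five-membered ring of C4, N6, N1, N7 and C3, with N1-N6 and C3-C4 as links inside it.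

The saddle point and the minima on both sides were optimised at B3LYP-D3(BJ)/def2-SVP in gas phase. Each further level is a single point on those structures. Two questions are open. How high does the saddle point stand above the separated molecules? And what does each further level give for that barrier and for the reaction energy?

What follows is electronic energy at B3LYP-D3(BJ)/def2-SVP in the gas phase, with each barrier counted from the separated molecules, wherever nothing else is named. For the step itself, the calculation gives a barrier of 12.4 kcal/mol at B3LYP-D3(BJ)/def2-SVP in the gas phase, in electronic energy, above the separated molecules. Between the two ends of the step lies a -77.9 kcal/mol reaction energy at B3LYP-D3(BJ)/def2-SVP in the gas phase, in electronic energy, between the separate, relaxed molecules of the two sides.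

Now take the other levels one at a time, beginning with B3LYP/def2-SVP, which keeps the basis set of the geometry. What becomes of the barrier there? The answer is a barrier of 19.1 kcal/mol at B3LYP/def2-SVP//B3LYP-D3(BJ)/def2-SVP in the gas phase, in electronic energy, above the separated molecules. Beside it stands a -69.9 kcal/mol reaction energy at B3LYP/def2-SVP//B3LYP-D3(BJ)/def2-SVP in the gas phase, in electronic energy, between the separate, relaxed molecules of the two sides. From B3LYP-D3(BJ)/def2-SVP to B3LYP/def2-SVP//B3LYP-D3(BJ)/def2-SVP the barrier, counted from the separated molecules, rises by 6.7 kcal/mol; both barriers are in electronic energy in the gas phase.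

Next, the basis set changes, and the name of the method stays: B3LYP-D3(BJ)/def2-TZVP. What does this change give? The step now carries a barrier of 16.0 kcal/mol at B3LYP-D3(BJ)/def2-TZVP//B3LYP-D3(BJ)/def2-SVP in the gas phase, in electronic energy, above the separated molecules. For the two ends, the computed figure is a -69.0 kcal/mol reaction energy at B3LYP-D3(BJ)/def2-TZVP//B3LYP-D3(BJ)/def2-SVP in the gas phase, in electronic energy, between the separate, relaxed molecules of the two sides. From B3LYP-D3(BJ)/def2-SVP to B3LYP-D3(BJ)/def2-TZVP//B3LYP-D3(BJ)/def2-SVP the barrier, counted from the separated molecules, rises by 3.6 kcal/mol; both barriers are in electronic energy in the gas phase.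

Then comes another functional on the basis set of the geometry, PBE0-D3(BJ)/def2-SVP. How high is the saddle point with it? The calculation arrives at a barrier of 12.7 kcal/mol at PBE0-D3(BJ)/def2-SVP//B3LYP-D3(BJ)/def2-SVP in the gas phase, in electronic energy, above the separated molecules. The two ends stand apart by a -86.8 kcal/mol reaction energy at PBE0-D3(BJ)/def2-SVP//B3LYP-D3(BJ)/def2-SVP in the gas phase, in electronic energy, between the separate, relaxed molecules of the two sides. From B3LYP-D3(BJ)/def2-SVP to PBE0-D3(BJ)/def2-SVP//B3LYP-D3(BJ)/def2-SVP the barrier, counted from the separated molecules, moves by 0.3 kcal/mol: the two values count as about the same; both barriers are in electronic energy in the gas phase.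

Two names remain, and they share one basis set: M06-2X/6-311+G(d,p) and ωB97X-D/6-311+G(d,p). Take them in that order. The former assigns the step a barrier of 18.3 kcal/mol at M06-2X/6-311+G(d,p)//B3LYP-D3(BJ)/def2-SVP in the gas phase, in electronic energy, above the separated molecules. With it goes a -76.9 kcal/mol reaction energy at M06-2X/6-311+G(d,p)//B3LYP-D3(BJ)/def2-SVP in the gas phase, in electronic energy, between the separate, relaxed molecules of the two sides. From B3LYP-D3(BJ)/def2-SVP to M06-2X/6-311+G(d,p)//B3LYP-D3(BJ)/def2-SVP the barrier, counted from the separated molecules, rises by 5.9 kcal/mol; both barriers are in electronic energy in the gas phase.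

And the last of the list? It assigns the step a barrier of 17.8 kcal/mol at ωB97X-D/6-311+G(d,p)//B3LYP-D3(BJ)/def2-SVP in the gas phase, in electronic energy, above the separated molecules. With it goes a -78.8 kcal/mol reaction energy at ωB97X-D/6-311+G(d,p)//B3LYP-D3(BJ)/def2-SVP in the gas phase, in electronic energy, between the separate, relaxed molecules of the two sides. From B3LYP-D3(BJ)/def2-SVP to ωB97X-D/6-311+G(d,p)//B3LYP-D3(BJ)/def2-SVP the barrier, counted from the separated molecules, rises by 5.4 kcal/mol; both barriers are in electronic energy in the gas phase.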